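I start with what sits where in `C[C:9]1=[C:1](Br)[O:5][C:8](=[O:7])[C:4]1=[O:2]`. C1 carries the bromine and is bonded to O5. C9 carries the methyl group and is double-bonded to C1. C4 carries the carbonyl oxygen O2. C8 carries the carbonyl oxygen O7, and it is bonded to both O5 and C4. So C8 sits between the ring oxygen and a carbonyl carbon. I count five atoms in the ring.

The reaction as drawn is `C[C:9]1=[C:1](Br)[O:5][C:8](=[O:7])[C:4]1=[O:2]>>C[C:9]([C:1](Br)=[O:5])=[C:4]=[O:2].[C-:8]#[O+:7]`. As drawn, from left to right, this step is a loss of carbon monoxide from a furan-2,3-dione to an alpha-oxoketene.

I read the changes off that. O5-C8 breaks. C8-C4 breaks. That makes two bonds lost, and C8 leaves with O7 as carbon monoxide. No new bond forms. O5-C1 rises to a double bond. C4-C9 rises to a double bond. C9-C1 drops to a single bond. C8-O7 rises to a triple bond. That much is settled.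

What should happen, from the structures alone? The forecaster reasoned that C8-C4 should lengthen first because a bond between two carbonyl carbons should be weak. It reasoned that electrons could then flow into the forming ketene at C4. The forecaster expected O5-C8 to lag and snap later, as the carbonyl at C1 forms. The forecaster thought this ring would need real heating, and it judged the barrier from that. The forecaster argued that a step costing energy overall would have its transition state near the middle of the path. The forecaster inferred that the second bond would keep breaking past the saddle, so the path should run in two stages.

Now I go along the path. I need two conventions for that. Barriers are counted from the minimum at the reactant end of the path; unless something else is named they are given in electronic energy, in the gas phase, at B3LYP-D3(BJ)/def2-SVP. The bond orders are of Wiberg's kind, in the IAO basis.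

I watch O5-C8 and C8-C4. At 2% of the stretch of the path in which the bonds change the electronic energy at B3LYP-D3(BJ)/def2-SVP in the gas phase is 4.9 kcal/mol above the minimum at the reactant end of the path, with O5-C8 at 1.51 Å (bond order 0.81), C8-C4 at 1.57 Å (0.87).

Where does the transition state lie? The transition state lies at 51% of the stretch of the path in which the bonds change. The calculation gives a barrier of 21.6 kcal/mol in electronic energy above the minimum at the reactant end of the path at B3LYP-D3(BJ)/def2-SVP in the gas phase. Beside it I set a barrier of 22.2 kcal/mol in electronic energy above the minimum at the reactant end of the path at ωB97M-V/def2-TZVP//B3LYP-D3(BJ)/def2-SVP in the gas phase. As for the height of the saddle, the blind forecast of 32.0 kcal/mol for the barrier in electronic energy above the minimum at the reactant end of the path at B3LYP-D3(BJ)/def2-SVP in the gas phase was 10.4 kcal/mol too high. The blind forecast that the transition state would be central does not hold: judged by how far the bond changes have come, the transition state is late.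

Which of the two ring bonds moves first? The forecast that C8-C4 would change before O5-C8 along the path does not hold: along the path O5-C8 changes before C8-C4. On the computed path, O5-C8 is half changed at 19% of the stretch of the path in which the bonds change, and C8-C4 is half changed at 50% of that stretch.

One more thing to settle: the shape of the path. The blind forecast that the path would run in two stages does not hold: the path has a single stage.

Back to O5-C8 and C8-C4. At 76% of the stretch of the path in which the bonds change the electronic energy at B3LYP-D3(BJ)/def2-SVP in the gas phase is 18.5 kcal/mol above the minimum at the reactant end of the path, with O5-C8 at 2.37 Å (bond order 0.08), C8-C4 at 2.34 Å (0.15). At 76% of that stretch the path is not yet at its end: the energy there lies 9.7 kcal/mol above the minimum at the product end of the path. The step has a reaction energy in electronic energy between the minima at the two ends of the path at B3LYP-D3(BJ)/def2-SVP in the gas phase that comes to 8.8 kcal/mol.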